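`[OH+]=C([C:5](C(F)(F)F)=[CH2:7])[C:1](C(F)(F)F)=[CH2:8]`

Three of the bonds at stake here are C7-C8, C5-C7 and C1-C8, and all three stand in this reaction: `[OH+]=C([C:5](C(F)(F)F)=[CH2:7])[C:1](C(F)(F)F)=[CH2:8]>>OC1=[C:1](C(F)(F)F)[CH2:8][CH2:7][C+:5]1C(F)(F)F`. The step drawn here, read from left to right, is a Nazarov cyclisation. The one bond to be made is C7-C8, between two methylene ends that are linked in the reactant through C1, the carbonyl carbon and C5. No bond breaks outright in this step. C5-C7 drops to a single bond, and C1-C8 drops to a single bond in the same step. The reactant is a protonated ketone with the positive charge drawn on its oxygen, and that oxygen bears one hydrogen. The carbonyl carbon stands between C1 and C5. Each of C1 and C5 is the inner carbon of a vinyl arm: C1 carries a trifluoromethyl group and the methylene C8, while C5 carries a trifluoromethyl group and the methylene C7. The two arms are alike as drawn. In the reactant, C7 and C8 bear two hydrogens each and nothing else, so the new bond joins two unsubstituted ends. The trifluoromethyl groups stand on C1 and C5, the neighbours of the carbons that bond to each other. The product holds a new five-membered ring made of C1, C8, C7, C5 and the carbon that bears the oxygen. C1 now has a double bond to that carbon, which carries a hydroxyl group, and C5 now bears the formal positive charge. Gas phase, electronic energies, barriers from the reactant at its lowest located minimum; the geometries come from B3LYP-D3(BJ)/def2-SVP. At M06-2X/def2-TZVP this step's barrier is 20.1 kcal/mol, at ωB97M-V/def2-TZVP 19.4 kcal/mol: a move by -0.7 kcal/mol. The class's own record, 133 steps computed alike: a median move of -0.7 kcal/mol, eight of ten from -1.4 kcal/mol to -0.2 kcal/mol: this step lies inside that span. Add the class's median to a barrier at M06-2X/def2-TZVP: in eight of ten or more of these steps the sum lay within 0.7 kcal/mol of the barrier at ωB97M-V/def2-TZVP; on a next step of the class allow for as much. For this step too the sum came within the allowance: 19.4 kcal/mol, 0.0 kcal/mol from its barrier at ωB97M-V/def2-TZVP; with nothing added the two barriers lie 0.7 kcal/mol apart; this step is itself among the 133 steps counted.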